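Groups first, straight from the drawing: `O=[N+]([O-])c1cccc([N:8]=[N+:2]=[N-:1])c1.O=C1NC(=O)[CH:5]=[CH:4]1>>O=C1NC(=O)[C@H:5]2[N:1]=[N:2][N:8](c3cccc([N+](=O)[O-])c3)[C@@H:4]12`. N8 is the azide nitrogen that carries the benzene ring, and that ring has a nitro group meta to N8. N2 is the middle nitrogen of the chain, and N1 is its terminal nitrogen with nothing else attached. On the other partner, C4 and C5 are the two alkene carbons of a five-membered ring. Each carries one hydrogen and is bonded to a carbonyl carbon, and the two carbonyl carbons are linked through the ring nitrogen. C4 and C5 therefore carry the same groups as drawn.

Now what the drawing demands. Two bonds form: N8-C4 and N1-C5. C4-C5 drops to a single bond, and N8-N2 drops to a single bond as well. The drawn product holds a new five-membered ring fused to the old one. Its members are N1, N2, N8, C4 and C5. N8 keeps the benzene ring and gains C4 as a neighbour, while N1 gains C5.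

The step drawn here, read from left to right, is a 1,3-dipolar cycloaddition of an azide to an alkene.

Conventions for these notes: energies are given in electronic energy at B3LYP-D3(BJ)/def2-SVP in the gas phase and a barrier is counted from the complex of the two partners, unless something else is named. Also, bond orders are Wiberg bond orders in the IAO basis.

Watch N8-C4 and N1-C5 here: 24% into the stretch of the path in which the bonds change, the electronic energy at B3LYP-D3(BJ)/def2-SVP in the gas phase stands at 12.1 kcal/mol above the complex of the two partners; N8-C4 is 2.29 Å long (bond order 0.14), N1-C5 is 2.42 Å long (0.13).

How high is the saddle point? Its height comes out as a 16.3 kcal/mol barrier at B3LYP-D3(BJ)/def2-SVP in the gas phase, in electronic energy, above the complex of the two partners. Next to that stands a 20.9 kcal/mol barrier at ωB97M-V/def2-TZVP//B3LYP-D3(BJ)/def2-SVP in the gas phase, in electronic energy, above the complex of the two partners.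

Where does the transition state lie on the path? 47% of the stretch of the path in which the bonds change lies before the transition state. At the transition state the two forming bonds stand, on average, at 36% of their change in bond order; under 40% counts as early and over 60% as late, so it is early; the per cent of the stretch measures something else, the place on the way.

Do N8-C4 and N1-C5 change together or one after the other? Along the path N1-C5 and N8-C4 change together. Along the path the bonds change in one stage.

Which of the two has come further at the transition state? N1-C5 and N8-C4 are about equally far along at the transition state.

Back to the same two pairs of atoms, N8 with C4 and N1 with C5: 97% into the stretch of the path in which the bonds change, the electronic energy at B3LYP-D3(BJ)/def2-SVP in the gas phase stands at 12.6 kcal/mol below the complex of the two partners; N8-C4 is 1.57 Å long (bond order 0.90), N1-C5 is 1.59 Å long (0.91).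

From the point at 97% of that stretch the energy has 7.5 kcal/mol yet to fall to the minimum at the product end of the path. The calculation gives a reaction energy of -20.1 kcal/mol at B3LYP-D3(BJ)/def2-SVP in the gas phase, in electronic energy, between the minima at the two ends of the path.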